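`CC(=O)[CH:2]=[N+:7]=[N-:9].CC(=O)N[C:4](C)=[CH2:3]`

Start with the bonds. C2-C4 forms. N9-C3 forms. Those are the two new bonds, and nothing is marked as breaking outright.

Who brings what? The diazo compound `CC(=O)[CH:2]=[N+:7]=[N-:9]` carries C2, N7 and N9 in a row, with an acetyl group on C2. The alkene `CC(=O)N[C:4](C)=[CH2:3]` carries C4 and C3. C4 holds a methyl group and the acetamido nitrogen. C3 is the methylene end.

Now I pair the ends. C2 goes to C4, the substituted carbon. N9, the terminal nitrogen, goes to C3. That gives `CC(=O)N[C@@:4]1(C)[C@@H:2](C(C)=O)[N:7]=[N:9][CH2:3]1`, a five-membered ring as drawn. C4-C3 drops to a single bond. C2-N7 drops to a single bond. N7 and N9 stay joined and are drawn with a double bond in the product.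

At the saddle point the reacting atoms C2, N7, N9, C3 and C4 form a ring of five atoms, and the carbonyl of the acetyl group on C2 is s-trans to the C2-N7 bond. The saddle point and the minima on both sides were optimised at B3LYP-D3(BJ)/def2-SVP. Every other level is a single point on those geometries.

What is open? How high is the barrier at the geometry's own level? What does each other level do to that number? And what does the reaction energy come to?

I need a convention before any energy: unless something else is named, an energy here is an electronic energy at B3LYP-D3(BJ)/def2-SVP in the gas phase, and a barrier is counted from the separated molecules.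

Shifts before barriers. I go through the other levels name by name, one family of names and then the next, and I keep that order throughout. To begin, going from B3LYP-D3(BJ)/def2-SVP to ωB97X-D/def2-SVP//B3LYP-D3(BJ)/def2-SVP, in electronic energy in the gas phase, raises the barrier, counted from the separated molecules, by 3.5 kcal/mol. On the same geometries, going from B3LYP-D3(BJ)/def2-SVP to ωB97X-D/def2-TZVP//B3LYP-D3(BJ)/def2-SVP, in electronic energy in the gas phase, raises the barrier, counted from the separated molecules, by 7.8 kcal/mol.

Three levels remain. Here going from B3LYP-D3(BJ)/def2-SVP to M06-2X/6-31G(d)//B3LYP-D3(BJ)/def2-SVP, in electronic energy in the gas phase, raises the barrier, counted from the separated molecules, by 2.3 kcal/mol. Next, going from B3LYP-D3(BJ)/def2-SVP to M06-2X/6-311+G(d,p)//B3LYP-D3(BJ)/def2-SVP, in electronic energy in the gas phase, raises the barrier, counted from the separated molecules, by 4.1 kcal/mol. And going from B3LYP-D3(BJ)/def2-SVP to M06-2X/def2-TZVP//B3LYP-D3(BJ)/def2-SVP, in electronic energy in the gas phase, raises the barrier, counted from the separated molecules, by 7.5 kcal/mol.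

Now the barriers themselves, in the same order. The optimisation itself gives a barrier of 14.5 kcal/mol in electronic energy above the separated molecules at B3LYP-D3(BJ)/def2-SVP in the gas phase. The single points then yield a barrier of 18.0 kcal/mol in electronic energy above the separated molecules at ωB97X-D/def2-SVP//B3LYP-D3(BJ)/def2-SVP in the gas phase. Beside it stands a barrier of 22.4 kcal/mol in electronic energy above the separated molecules at ωB97X-D/def2-TZVP//B3LYP-D3(BJ)/def2-SVP in the gas phase. The next single point returns a barrier of 16.8 kcal/mol in electronic energy above the separated molecules at M06-2X/6-31G(d)//B3LYP-D3(BJ)/def2-SVP in the gas phase. Then comes a barrier of 18.6 kcal/mol in electronic energy above the separated molecules at M06-2X/6-311+G(d,p)//B3LYP-D3(BJ)/def2-SVP in the gas phase. The list of barriers closes with a barrier of 22.1 kcal/mol in electronic energy above the separated molecules at M06-2X/def2-TZVP//B3LYP-D3(BJ)/def2-SVP in the gas phase.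

The reaction energies get their own pass. For the ring closure I find a -24.5 kcal/mol reaction energy in electronic energy between the separate, relaxed molecules of the two sides at B3LYP-D3(BJ)/def2-SVP in the gas phase. The single points then put it at a -32.6 kcal/mol reaction energy in electronic energy between the separate, relaxed molecules of the two sides at ωB97X-D/def2-SVP//B3LYP-D3(BJ)/def2-SVP in the gas phase and at a -27.0 kcal/mol reaction energy in electronic energy between the separate, relaxed molecules of the two sides at ωB97X-D/def2-TZVP//B3LYP-D3(BJ)/def2-SVP in the gas phase. The remaining computed values are a -34.8 kcal/mol reaction energy in electronic energy between the separate, relaxed molecules of the two sides at M06-2X/6-31G(d)//B3LYP-D3(BJ)/def2-SVP in the gas phase, a -31.4 kcal/mol reaction energy in electronic energy between the separate, relaxed molecules of the two sides at M06-2X/6-311+G(d,p)//B3LYP-D3(BJ)/def2-SVP in the gas phase and a -27.1 kcal/mol reaction energy in electronic energy between the separate, relaxed molecules of the two sides at M06-2X/def2-TZVP//B3LYP-D3(BJ)/def2-SVP in the gas phase.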